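Student: How does the step `COC(=O)[C:9]#[N+:5][S-:4].CN(C)[C:8]#[N:1]>>COC(=O)[c:9]1[n:5][s:4][c:8](N(C)C)[n:1]1` run, and which of the new bonds gets going first?

Tutor: Start with the bonds. C9-N1 forms and S4-C8 forms, and nothing in the drawing breaks. Both triple bonds of the left side, C9-N5 and N1-C8, end up inside the product ring. That ring has five members. The step drawn here, read from left to right, is a 1,3-dipolar cycloaddition of a nitrile sulfide to a cyano group. To keep the two molecules apart by name: partner A is `COC(=O)[C:9]#[N+:5][S-:4]`, which bears S4, N5 and C9, and partner B is `CN(C)[C:8]#[N:1]`, which bears N1 and C8. Now look around the reacting atoms. The ester group sits on C9 and the dimethylamino group on C8, while S4 carries a formal negative charge and N5 a formal positive one. So three questions are open. Do the two new bonds grow in concert, or does one of them run on its own for a while? Does anything stop between them? And how high is the pass?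

Take the pass itself. The optimised structure has 1.93 Å for C9-N1 and 3.08 Å for S4-C8 at the transition state, and the product ring ends with C9-N1 at 1.36 Å at the product end of the path and S4-C8 at 1.77 Å. For the progress of each bond we need a measure: the charges are IAO charges and the bond orders are of Wiberg's kind, in the IAO basis, at B3LYP-D3(BJ)/def2-SVP. In those terms the saddle point has C9-N1 with a bond order of 0.38 at the transition state and S4-C8 with a bond order of 0.11. Here C9-N1 has covered 30% of the way to its product bond order, and S4-C8 has covered 10% of the way to its product bond order. Along the path S4-C8 lags behind C9-N1. Is there an intermediate on the way? The path has a single stage. And where on that path does the pass lie? The saddle point is early.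

Which partner gives up electrons on the way there? Partner B has given up 0.18 e of charge at the transition state, and partner A has taken up 0.18 e of charge at the transition state.

Next come the energies. What follows is free energy (low modes after Grimme, 1 M) at ωB97M-V/def2-TZVP on geometries from B3LYP-D3(BJ)/def2-SVP in the gas phase, with each barrier counted from the separated molecules, wherever nothing else is named. What does it cost to bend each molecule into shape? The electronic distortion energy of partner B at B3LYP-D3(BJ)/def2-SVP in the gas phase, 1.7 kcal/mol, is smaller than that of partner A, 14.0 kcal/mol. The climb itself comes out as a 17.1 kcal/mol barrier at ωB97M-V/def2-TZVP//B3LYP-D3(BJ)/def2-SVP in the gas phase, in free energy (low modes after Grimme, 1 M), above the separated molecules. And where does the step end? The calculation closes it with a -53.7 kcal/mol reaction energy at ωB97M-V/def2-TZVP//B3LYP-D3(BJ)/def2-SVP in the gas phase, in free energy (low modes after Grimme, 1 M), between the separate, relaxed molecules of the two sides.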